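Groups on the reacting atoms in `CC(C)O[CH:4]=[CH2:5].C[C:9](=[O:8])[O:7][OH:10]>>CC(C)O[C@H:4]1[CH2:5][O:10]1.C[C:9]([OH:8])=[O:7]`: C4 carries an isopropoxy group, joined through the ether oxygen, plus one hydrogen, and C5 is a methylene end with two hydrogens beside its double bond to C4. The alkene is `[CH2:5]=[CH:4]OC(C)C`, isopropyl vinyl ether, and as drawn its double bond has one substituted end and one unsubstituted end. The ether oxygen links C4 to the central carbon of the isopropyl group, which bears two methyl groups. The oxidant is `CC(=O)OO`, peracetic acid. In `C[C:9](=[O:8])[O:7][OH:10]`, C9 bears a methyl group, a double bond to O8 and a single bond to O7; O7 is joined to O10, and O10 carries H10. The chain of the peracid that matters here runs O8, C9, O7, O10, H10, and its two ends are the atoms that get joined. The products are `CC(C)O[C@H]1CO1` and `CC(=O)O`. The epoxide is a three-membered ring of two carbons and one oxygen, and the second product is acetic acid. The step drawn here, read from left to right, is an epoxidation of an alkene by a peracid (the Prilezhaev reaction).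

Bond by bond, then. O10 leaves the peracid and ends up on the alkene: C5-O10 forms, C4-O10 forms, and O10-O7 breaks. H10 moves the other way: O10-H10 breaks and H10-O8 forms. That makes three bonds formed and two broken. C5-C4 drops to a single bond. On the peracid side, O7-C9 rises to a double bond and C9-O8 drops to a single bond, so O8, the carbonyl oxygen of the peracid, becomes the hydroxyl oxygen of acetic acid, and O7 becomes its carbonyl oxygen. In the epoxide, C4 keeps the isopropoxy group and its hydrogen and is also bonded to O10; with C5 that gives it four different neighbours, and the product is drawn with one configuration there. C5 keeps both hydrogens and is bonded to O10. The methyl group on C9 and the isopropyl group come through unchanged. How far have the five forming and breaking bonds come at the saddle point?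

Counted from the complex of the two partners, the energies are electronic, at B3LYP-D3(BJ)/def2-SVP in the gas phase; how far a bond has come is measured by the share made of its change in Wiberg bond order from end to end of the path. The barrier comes to 17.9 kcal/mol, the reaction energy to -53.2 kcal/mol. At the saddle point C5-O10 measures 1.97 Å (bond order 0.38), C4-O10 measures 2.40 Å (bond order 0.13), H10-O8 measures 1.66 Å (bond order 0.14), O10-H10 measures 1.01 Å (bond order 0.72) and O10-O7 measures 1.84 Å (bond order 0.50). The 120 steps of its class, computed alike, have a median of 28% for how far the several forming and breaking bonds have come at the saddle point, and eight of ten lie between 23% and 32%; here it is 25% on the mean: this step lies inside that span. Up to a reaction energy of -52.6 kcal/mol, their median, these steps make up the more downhill half, with saddle points at a median of 27%; the other half at 29%: in this class the bonds have come less far at the saddle points of the more downhill steps; this step is of the more downhill half. Three classes computed alike, in the order of their median reaction energies, each with that median and with the median of how far the bonds have come at its saddle points: this step's own class, 120 steps: -52.6 kcal/mol, 28%; 195 steps of the kind a rearrangement of an isocyanide to a nitrile: -19.3 kcal/mol, 61%; 143 steps of the kind a [2+2] cycloreversion of a beta-lactone to a ketene and a carbonyl compound: +25.4 kcal/mol, 62%. In this step's class the bonds have come within 5 points of the class's median in eight of ten or more of the steps: so much to allow for on a next step of the class; less far the more downhill that next step is.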